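Groups first, as drawn: `COC(=O)[C:8](S(C)(=O)=O)=[N+:5]=[N-:9].c1coc([C:4]#[CH:2])c1>>COC(=O)[C@:8]1(S(C)(=O)=O)[N:5]=[N:9][C:4](c2ccco2)=[CH:2]1`. As drawn, from left to right, this step is a 1,3-dipolar cycloaddition of a diazo compound to an alkyne.

C8 of the diazo compound carries two groups besides its nitrogen: a methyl ester, joined through the carbonyl carbon, and a methylsulfonyl group, joined through sulfur. It bears no hydrogen. N5 is the middle nitrogen, drawn with the formal plus charge, and N9 is the terminal nitrogen, drawn with the formal minus charge. The other molecule is an ethynylfuran. C2 is the terminal alkyne carbon, with one hydrogen on it, and C4 is the internal alkyne carbon, attached to the furan ring at the ring carbon next to the ring oxygen.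

The product side is a single molecule, and it has two new bonds: C8-C2 forms and N9-C4 forms. The pairing is diazo carbon to the terminal alkyne carbon, and terminal nitrogen to the carbon that bears the furan ring. C8-N5 drops to a single bond. C2-C4, a triple bond in the alkyne, is drawn as a double bond in the product. The new ring has five atoms, in the order C8, N5, N9, C4, C2. Both formal charges of the diazo unit are absent from the product as drawn. C8 has four different neighbours in the product: the ester carbon, sulfur, N5 and C2. It is a stereocentre, drawn as one configuration.

Reaction energies are differences between the separate, relaxed molecules of the two sides; both levels are run on one set of geometries, from B3LYP-D3(BJ)/def2-SVP; electronic energies in the gas phase are used throughout. This step's reaction energy reads -51.1 kcal/mol at B3LYP-D3(BJ)/def2-SVP and -47.6 kcal/mol at ωB97M-V/def2-TZVP: a shift of +3.5 kcal/mol. Within the class, over 479 counted steps, shifts run from -4.2 kcal/mol to -0.6 kcal/mol in eight cases of ten, with a median of -2.4 kcal/mol; this step is among those counted and lies over that span. On a further step of the class, the estimate of the reaction energy at ωB97M-V/def2-TZVP is the value at B3LYP-D3(BJ)/def2-SVP less 2.4 kcal/mol, allowing 1.8 kcal/mol, as far as that span reaches from the median; the margin tells how well the one level can stand in for the other in this class, not how accurate either is. This step by the rule: -51.1 kcal/mol less 2.4 kcal/mol comes to -53.5 kcal/mol; the calculation at ωB97M-V/def2-TZVP has -47.6 kcal/mol, a gap of 5.9 kcal/mol, outside the margin.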